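Notes to self on the ring opening of `[H]/[O+]=[C:1]1/[N:4]=[N:6][N:2]([CH2-:8])[CH2:5]1` to `O[C:1](/[N:4]=[N:6]\[N:2]=[CH2:8])=[CH2:5]`.

Start with what sits where. The reactant is a five-membered ring: C1, N4, N6, N2 and C5. C1 carries the protonated oxygen outside the ring, drawn as a carbon-oxygen double bond with the positive charge on oxygen. On one side C1 is joined to N4, on the other to the methylene C5. N4 and N6 are drawn with a double bond between them. N2 has three partners: N6, the ring methylene C5, and the exocyclic carbon C8, which bears the formal negative charge. So plus and minus charge sit on opposite sides of the ring, both on atoms outside it.

In the product the ring is gone and both formal charges with it. The oxygen is a plain hydroxyl group on C1. One bond as drawn is cut: C5-N2 breaks. On either side of the cut, C8-N2 rises to a double bond and C1-C5 rises to a double bond. What comes out is an open chain running from C8 through N2, N6, N4 and C1 to C5, with a methylene at each end. The reacting atoms at the saddle point form a ring of five atoms.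

Questions to carry along. How long is C5-N2 at the points of the path, and what bond order goes with that length? Where on the path does the transition state lie? How high is the barrier? Does the path have one stage or several?

Conventions, once: the bond orders are of Wiberg's kind, in the IAO basis; and unless something else is named, an energy here is an electronic energy at B3LYP-D3(BJ)/def2-SVP in the gas phase, and a barrier is counted from the minimum at the reactant end of the path.

Now walk from the reactant end, eyes on the carbon-nitrogen bond between the ring methylene and N2. Near the start of the stretch, at 1% of the stretch of the path in which the bonds change the electronic energy at B3LYP-D3(BJ)/def2-SVP in the gas phase is 7.1 kcal/mol above the minimum at the reactant end of the path, with C5-N2 at 1.57 Å (bond order 0.90).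

Next thing to locate is the top. According to the calculation, the transition state lies at 39% of the stretch of the path in which the bonds change, and judged by how far the bond changes have come, the transition state is central. For the bond itself, C5-N2 reaches half of its change at 38% of the stretch of the path in which the bonds change.

How high is that top? The path's own level gives a barrier in electronic energy above the minimum at the reactant end of the path at B3LYP-D3(BJ)/def2-SVP in the gas phase that comes to 21.9 kcal/mol. A single-point energy on the same geometries yields a barrier in electronic energy above the minimum at the reactant end of the path at ωB97M-V/def2-TZVP//B3LYP-D3(BJ)/def2-SVP in the gas phase that comes to 26.6 kcal/mol.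

On the number of stages, the path has a single stage.

Last, look beyond the saddle point, toward the open chain, again at the distance between C5 and N2 and at the bond order that remains there. In the computed path, at 73% of the stretch of the path in which the bonds change the electronic energy at B3LYP-D3(BJ)/def2-SVP in the gas phase is 14.2 kcal/mol above the minimum at the reactant end of the path, with C5-N2 at 2.32 Å (bond order 0.15).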